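Two bonds have to be made in `C[C:8](C#N)=[N+:1]=[N-:4].CCS(=O)(=O)[C:7]#[N:3]>>CCS(=O)(=O)[C:7]1=[N:3][N:4]=[N:1][C@@:8]1(C)C#N`: C8-C7 and N4-N3. No bond is drawn as breaking outright: C8-N1 drops to a single bond, and C7-N3, drawn triple on the left of the arrow, is drawn double on the right. A sceptic counts the atoms on each side of that arrow and takes nothing else on trust. In `C[C:8](C#N)=[N+:1]=[N-:4]`, C8 carries a methyl group and a cyano group and is joined to N1, and N1 is joined to the terminal N4. N1 bears the formal positive charge and N4 the negative one. In `CCS(=O)(=O)[C:7]#[N:3]`, C7 bears the sulfonyl group with its ethyl chain and is triple-bonded to N3. Two cyano groups stand on the left of the arrow, and the one that takes part is C7-N3; the one on C8 reaches the right side as drawn.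

The ring in `CCS(=O)(=O)[C:7]1=[N:3][N:4]=[N:1][C@@:8]1(C)C#N` holds five atoms: C7, N3, N4, N1 and C8. Going round it, C7 is joined to N3 by a double bond, N3 to N4 by a single bond, N4 to N1 by a double bond, N1 to C8 by a single bond, and C8 back to C7 by a single bond. C8 now carries four different groups, and C7 keeps the sulfonyl group.

The step drawn here, read from left to right, is a 1,3-dipolar cycloaddition of a diazo compound to a cyano group.

Any figure needs its terms stated. Unless something else is named, barriers are counted from the complex of the two partners and given in electronic energy, in the gas phase, at B3LYP-D3(BJ)/def2-SVP. The same care goes for bonds: charges are IAO charges and bond orders are Wiberg bond orders in the IAO basis. The path has a single stage.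

The pairs to watch are C8 with C7 and N4 with N3. How far apart do they stand on the climb? Once 23% of the stretch of the path in which the bonds change lies behind, the electronic energy at B3LYP-D3(BJ)/def2-SVP in the gas phase has come to 10.7 kcal/mol above the complex of the two partners; C8-C7 measures 2.29 Å (bond order 0.18), N4-N3 measures 2.53 Å (0.09).

Where, then, does the transition state lie? 43% of the stretch of the path in which the bonds change lies before the transition state.

How high is that saddle point? The calculation finds a barrier that comes to 14.0 kcal/mol in electronic energy above the complex of the two partners at B3LYP-D3(BJ)/def2-SVP in the gas phase. Set beside it is a barrier that comes to 16.7 kcal/mol in electronic energy above the complex of the two partners at ωB97M-V/def2-TZVP//B3LYP-D3(BJ)/def2-SVP in the gas phase.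

How much of the bond change is done at that saddle point? The two forming bonds have made 34% of their change in bond order at the transition state, on average: by that measure (under 40% early, over 60% late) it is early; where it lies on the way, in per cent of the stretch, is another measure.

And which of C8-C7 and N4-N3 has come further there? At the transition state, N4-N3 is less advanced than C8-C7.

Do the two change at one moment, or one after the other? Along the path C8-C7 changes before N4-N3.

What do C8-C7 and N4-N3 show on the far side of the saddle point? Once 49% of the stretch of the path in which the bonds change lies behind, the electronic energy at B3LYP-D3(BJ)/def2-SVP in the gas phase has come to 13.2 kcal/mol above the complex of the two partners; C8-C7 measures 1.89 Å (bond order 0.54), N4-N3 measures 2.30 Å (0.30). At 49% of that stretch the path is not yet at its end: the energy there lies 18.0 kcal/mol above the minimum at the product end of the path. The step carries a -4.8 kcal/mol reaction energy in electronic energy between the minima at the two ends of the path at B3LYP-D3(BJ)/def2-SVP in the gas phase.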